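`C[C@H:6]1[C:4](c2cccc([N+](=O)[O-])c2)=[CH:8][CH2:5][S:1]1(=O)=O`

Start with the bonds that have to be made and broken: C6-S1 and C5-S1 break, and C6-C4, C8-C5 and C4-C8 change their order, in this reaction as drawn: `C[C@H:6]1[C:4](c2cccc([N+](=O)[O-])c2)=[CH:8][CH2:5][S:1]1(=O)=O>>C/[CH:6]=[C:4](/c1cccc([N+](=O)[O-])c1)[CH:8]=[CH2:5].O=[S:1]=O`.

Take the left side atom by atom. You have a ring of five atoms: S1, C6, C4, C8 and C5, in that sequence. S1 is the sulfur, and it carries two oxygens, each drawn with a double bond. C6 is a stereocentre bearing a methyl group and one hydrogen. C4 bears a benzene ring with a nitro group, placed meta to the point of attachment. C8 is a ring carbon with one hydrogen, joined to C4 by the one carbon-carbon double bond of the five-membered ring. C5 is a methylene group between C8 and S1.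

Now the right side. S1 stands alone with its two oxygens, a small molecule of three atoms. C6, C4, C8 and C5 form an open chain of four carbons, with the methyl group at C6 and the nitro-bearing ring at C4. C5 is now a terminal methylene group.

What does that ask of the carbon skeleton? C6-C4 rises to a double bond. C8-C5 rises to a double bond. C4-C8 drops to a single bond. On the count of the drawing, two bonds are lost and three are reordered.

As drawn, from left to right, this step is a cheletropic loss of sulfur dioxide from a 3-sulfolene to a diene.

So what is open? How high is the barrier on this path? Where along the path does the transition state lie? And how far along does each of the two bonds to S1 come to the midpoint of its change? You will get those answers by walking from the reactant end to the product end.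

Two conventions come along for the walk. For the bonds, by bond order is meant the Wiberg bond order in the IAO basis. For the energies, barriers are counted from the minimum at the reactant end of the path; unless something else is named they are given in electronic energy, in the gas phase, at B3LYP-D3(BJ)/def2-SVP.

What do you look at on the way? Keep your eye on the two bonds that tie S1 to the carbons, C6-S1 and C5-S1. Here is where those atoms stand near the start. 2% into the stretch of the path in which the bonds change, the electronic energy at B3LYP-D3(BJ)/def2-SVP in the gas phase stands at 9.1 kcal/mol above the minimum at the reactant end of the path; C6-S1 is 1.88 Å long (bond order 0.69), C5-S1 is 1.89 Å long (0.70).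

Where is the top of the path, and how high? The calculation finds a barrier in electronic energy above the minimum at the reactant end of the path at B3LYP-D3(BJ)/def2-SVP in the gas phase that comes to 23.2 kcal/mol. Right beside it stands a barrier in electronic energy above the minimum at the reactant end of the path at ωB97M-V/def2-TZVP//B3LYP-D3(BJ)/def2-SVP in the gas phase that comes to 36.9 kcal/mol.

Where does that summit sit? The transition state comes at 50% of the stretch of the path in which the bonds change, and judged by how far the bond changes have come, the transition state is central. And what of the two breaking bonds, each on its own? C6-S1 reaches half of its change at 52% of the stretch of the path in which the bonds change, and C5-S1 reaches half of its change at 42% of that stretch.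

Now turn to the other end of the stretch and look at the same two distances from S1. 99% into the stretch of the path in which the bonds change, the electronic energy at B3LYP-D3(BJ)/def2-SVP in the gas phase stands at 11.8 kcal/mol above the minimum at the reactant end of the path; C6-S1 is 2.75 Å long (bond order 0.08), C5-S1 is 2.92 Å long (0.04). The point at 99% of that stretch is not the path's end: its energy stands 9.3 kcal/mol above the minimum at the product end of the path. The step comes with a 2.5 kcal/mol reaction energy in electronic energy between the minima at the two ends of the path at B3LYP-D3(BJ)/def2-SVP in the gas phase. With the geometries unchanged, a better level, ωB97M-V/def2-TZVP, gives this step a reaction energy of +14.5 kcal/mol.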